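The isopropyl member: `Brc1ccc([CH2:6][OH:4])cc1.CC(C)[CH:8]=[O:1]>>Brc1ccc([CH:6]=[O:4])cc1.CC(C)[CH2:8][OH:1]`. The hydrogen member: `Brc1ccc([CH2:6][OH:4])cc1.[CH2:8]=[O:1]>>Brc1ccc([CH:6]=[O:4])cc1.[OH:1][CH3:8]`.

Taken from left to right as drawn, the one reaction is an uncatalysed transfer of two hydrogens from an alcohol to a carbonyl group and so is the other.

Same in both: the bromo-substituted benzylic alcohol `OCc1ccc(Br)cc1` stands on the left-hand side and the aldehyde `O=Cc1ccc(Br)cc1` on the right-hand side. Its partner on the left-hand side is the carbonyl compound `CC(C)C=O` in the isopropyl member and `C=O` in the hydrogen member. On the right-hand side, that partner appears as the alcohol `CC(C)CO` in the isopropyl member and `CO` in the hydrogen member.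

Bond changes, told once for both: the right-hand side has H6-C8 and H4-O1, which the left-hand side does not have; H6-C6 and O4-H4 are gone. C6-O4 is drawn single on the left-hand side and double on the right-hand side, and C8-O1 is drawn double on the left-hand side and single on the right-hand side.

Now the one change between the members: the group on C8, isopropyl in the isopropyl member and hydrogen in the hydrogen member. That group sits directly on C8, an atom whose bonds change, on both sides. On the left-hand side, C8 is the carbonyl carbon bonded to O1; on the right-hand side, it is the carbon holding O1 and H6. The group lies in the other molecule from C6 and O4 on each side, with no bond to either.

Neither the kind of energy nor the level changes: each number is an electronic reaction energy at B3LYP-D3(BJ)/def2-SVP; reaction energies are ranked with their signs, the more negative being the lower, and not ranked at 1.0 kcal/mol or less apart; for both members the reaction energy is taken between the separate, relaxed molecules of the two sides, right-hand side less left-hand side; reactants and products keep their gas-phase structures, and the solvent model is applied to these in a single-point calculation.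

In the gas phase the reaction energy of the isopropyl member is -3.5 kcal/mol and that of the hydrogen member -8.7 kcal/mol; the hydrogen member's reaction energy is the lower of the two, by 5.2 kcal/mol.

The reaction energies in a conductor-like polarizable continuum model of toluene are -3.2 kcal/mol (the isopropyl member) and -8.7 kcal/mol (the hydrogen member), so that the hydrogen member lies 5.5 kcal/mol lower.

The difference, the hydrogen member's reaction energy less the isopropyl member's, is what a formal exchange would cost or give: the hydrogen member's reaction forwards together with the isopropyl member's backwards.

The step from the gas phase to the conductor-like model of toluene changes the reaction energy of the isopropyl member by +0.3 kcal/mol and that of the hydrogen member by 0.0 kcal/mol: the difference goes from -5.2 kcal/mol to -5.5 kcal/mol, a change of 0.3 kcal/mol.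

For 242 pairs from 215 reactions of the class, signs aside, the median is 0.5 kcal/mol for a reaction energy's shift and 0.3 kcal/mol for a difference's change, and 0.6 kcal/mol bounds the change in eight pairs out of ten; 153 pairs can be ranked in the gas phase, and in the conductor-like model of toluene the ranking is unchanged in 146, reversed in none and lost, as too close, in 7; this pair is part of that count.

If the pair is a new one of this class, the difference in the gas phase is kept as the estimate in the conductor-like model of toluene, with 0.6 kcal/mol either way covering eight cases out of ten; the ranking is kept in 146 of 153 ranked pairs; the 0.3 kcal/mol of a difference compares with 0.5 kcal/mol for a reaction energy on its own: larger, though not double; the 0.6 kcal/mol reflects how the differences scatter, not how accurate the continuum model is.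

Held against that rule, this pair's difference changes by 0.3 kcal/mol, within the rule's 0.6 kcal/mol; and the hydrogen member keeps the lower reaction energy from the gas phase to the conductor-like model of toluene.

How often such an estimate holds was counted on some computed cases of the class; for further cases it may hold less often.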